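`C[C:9](=[O:6])[CH-:2][N+:8]#[C:7]C1OCCO1`

What stays the same in both reactions is the chain of reacting atoms: O6 double-bonded to C9, C9 joined to C2, C2 joined to N8, and N8 triply bonded to C7, drawn here for the 1,3-dioxolan-2-yl member as `C[C:9](=[O:6])[CH-:2][N+:8]#[C:7]C1OCCO1>>C[c:9]1[o:6][c:7](C2OCCO2)[n:8][cH:2]1`. C2 carries the formal negative charge and N8 the formal positive one, and a methyl group sits on C9 in both. The new bond is the same too: C7-O6 forms. Each product carries a new five-membered ring. C7-N8, C9-O6 and C2-C9 all end up inside that ring.

The one thing we change is the group on C7. One reactant has 1,3-dioxolan-2-yl there, `C[C:9](=[O:6])[CH-:2][N+:8]#[C:7]C1OCCO1`, and the other has tert-butyl, `C[C:9](=[O:6])[CH-:2][N+:8]#[C:7]C(C)(C)C`. C7 is one end of the new bond, so the varied group sits directly on a reacting atom.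

Three questions go on the board. How high is the barrier in each member? How long is C7-O6 at each transition state, and how far has it come? Where does each step end?

We begin with the barrier. For all the energies that come next, the level is ωB97M-V/def2-TZVP//B3LYP-D3(BJ)/def2-SVP in the gas phase and the energies are given in electronic energy, unless something else is named; a barrier is counted from the reactant at its lowest located minimum. Now for the swap on the ring carbon: from the 1,3-dioxolan-2-yl member to the tert-butyl member the barrier in electronic energy above the reactant at its lowest located minimum at ωB97M-V/def2-TZVP//B3LYP-D3(BJ)/def2-SVP in the gas phase goes down by 1.3 kcal/mol, from 1.6 kcal/mol to 0.3 kcal/mol. Beside that pair we write a barrier for the 1,3-dioxolan-2-yl member of 2.4 kcal/mol in electronic energy above the reactant at its lowest located minimum at B3LYP-D3(BJ)/def2-SVP in the gas phase. Next to it stands a barrier for the tert-butyl member of 1.4 kcal/mol in electronic energy above the reactant at its lowest located minimum at B3LYP-D3(BJ)/def2-SVP in the gas phase.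

Now we put the two transition states side by side. For what comes next, the bond orders are of Wiberg's kind, in the IAO basis, at B3LYP-D3(BJ)/def2-SVP. Placed on the reaction path, the transition state is early in both members. The group sits on C7. The bond to ask about is C7-O6. How long is it? In the optimised structures, C7-O6 at the transition state of the tert-butyl member, 2.55 Å, is longer than that bond at the transition state of the 1,3-dioxolan-2-yl member, 2.44 Å. And how far has it come in bond order? The share of its change in bond order that C7-O6 has made at the transition state of the 1,3-dioxolan-2-yl member, 12%, and that at the transition state of the tert-butyl member, 9%, are about the same.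

Then we walk to the other end of the step, where the ring stands finished. For the dioxolanyl case the calculation gives a reaction energy for the 1,3-dioxolan-2-yl member of -47.0 kcal/mol in electronic energy between the separate, relaxed molecules of the two sides at ωB97M-V/def2-TZVP//B3LYP-D3(BJ)/def2-SVP in the gas phase. Its partner comes to a reaction energy for the tert-butyl member of -48.0 kcal/mol in electronic energy between the separate, relaxed molecules of the two sides at ωB97M-V/def2-TZVP//B3LYP-D3(BJ)/def2-SVP in the gas phase.

One question is left on the board. Does the C7-O6 distance at the transition state go along with the barrier here?

In this pair the lower barrier in electronic energy above the reactant at its lowest located minimum at ωB97M-V/def2-TZVP//B3LYP-D3(BJ)/def2-SVP in the gas phase goes with the longer C7-O6 distance at the transition state.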